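In `CC(C)(c1ccc(C#N)cc1)[CH:1]=[O+:6][BH3-:4]>>CC(C)(c1ccc(C#N)cc1)[CH2:1][O:6][BH2:4]`, the bond to make is H4-C1 and the bond to break is B4-H4. As drawn, from left to right, this step is a hydride shift from boron to carbon in the Lewis adduct of a borane and a carbonyl compound. Reading the drawing, H4 leaves B4 and lands on C1, the carbonyl carbon, while O6 stays attached to both C1 and B4. C1-O6 drops to a single bond, and the formal charges on O6 and B4 are gone in the product. The carbon with its two methyl groups and the benzene ring with its cyano group keep their bonds as drawn.

What I want from a computed result is one number for the climb, but which number? How high is the saddle point in bare electronic energy? Where does it sit once zero-point energy, enthalpy and free energy come in? How far does it move with the method, and what does a solvent do to it?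

To have one yardstick, what follows is electronic energy at ωB97M-V/def2-TZVP on geometries from B3LYP-D3(BJ)/def2-SVP in the gas phase wherever nothing else is named, with each barrier counted from the reactant at its lowest located minimum. The step faces a 13.2 kcal/mol barrier in electronic energy above the reactant at its lowest located minimum at ωB97M-V/def2-TZVP//B3LYP-D3(BJ)/def2-SVP in the gas phase.

Now the corrections, one at a time. With the vibrational ground state included, the step shows a 12.3 kcal/mol barrier in electronic energy with zero-point energy above the reactant at its lowest located minimum at ωB97M-V/def2-TZVP//B3LYP-D3(BJ)/def2-SVP in the gas phase. Enthalpy comes next, with a 12.0 kcal/mol barrier in enthalpy above the reactant at its lowest located minimum at ωB97M-V/def2-TZVP//B3LYP-D3(BJ)/def2-SVP in the gas phase. As a shift, going from electronic energy to enthalpy at B3LYP-D3(BJ)/def2-SVP in the gas phase lowers the barrier, counted from the reactant at its lowest located minimum, by 1.2 kcal/mol. Free energy comes in as a 13.0 kcal/mol barrier in free energy (harmonic, 1 atm) above the reactant at its lowest located minimum at ωB97M-V/def2-TZVP//B3LYP-D3(BJ)/def2-SVP in the gas phase. Changing the treatment of the low modes gives a 12.8 kcal/mol barrier in free energy (low modes after Grimme, 1 atm) above the reactant at its lowest located minimum at ωB97M-V/def2-TZVP//B3LYP-D3(BJ)/def2-SVP in the gas phase. The standard state of a dissolved species' free energy is the fixed reference concentration at which it is counted. On that footing the harmonic route gives a 13.0 kcal/mol barrier in free energy (harmonic, 1 M) above the reactant at its lowest located minimum at ωB97M-V/def2-TZVP//B3LYP-D3(BJ)/def2-SVP in the gas phase. The low-mode route gives a 12.8 kcal/mol barrier in free energy (low modes after Grimme, 1 M) above the reactant at its lowest located minimum at ωB97M-V/def2-TZVP//B3LYP-D3(BJ)/def2-SVP in the gas phase. As a shift, going from electronic energy to free energy (low modes after Grimme, 1 M) at B3LYP-D3(BJ)/def2-SVP in the gas phase moves the barrier, counted from the reactant at its lowest located minimum, by 0.4 kcal/mol, which counts as about the same.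

Now the method itself. On the geometries optimised at B3LYP-D3(BJ)/def2-SVP, the saddle point's and those of the minima on both sides, the barrier in electronic energy above the reactant at its lowest located minimum in the gas phase comes to 14.8 kcal/mol at B3LYP-D3(BJ)/def2-SVP, 14.2 kcal/mol at B3LYP-D3(BJ)/def2-TZVP, 13.5 kcal/mol at M06-2X/6-31G(d), 13.0 kcal/mol at PBE0-D3(BJ)/def2-TZVP and 13.2 kcal/mol at ωB97M-V/def2-TZVP. Keeping the functional, going from B3LYP-D3(BJ)/def2-SVP to B3LYP-D3(BJ)/def2-TZVP//B3LYP-D3(BJ)/def2-SVP, in electronic energy in the gas phase, moves the barrier, counted from the reactant at its lowest located minimum, by 0.6 kcal/mol, which counts as about the same. Changing the functional, going from B3LYP-D3(BJ)/def2-SVP to M06-2X/6-31G(d)//B3LYP-D3(BJ)/def2-SVP, in electronic energy in the gas phase, lowers the barrier, counted from the reactant at its lowest located minimum, by 1.3 kcal/mol, and going from B3LYP-D3(BJ)/def2-SVP to PBE0-D3(BJ)/def2-TZVP//B3LYP-D3(BJ)/def2-SVP, in electronic energy in the gas phase, lowers the barrier, counted from the reactant at its lowest located minimum, by 1.8 kcal/mol.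

Last comes the medium, with two solvents on hand and two models for each. Taking acetonitrile, going from the gas phase to a conductor-like polarizable continuum model of acetonitrile at B3LYP-D3(BJ)/def2-SVP, in electronic energy, raises the barrier, counted from the reactant at its lowest located minimum, by 3.7 kcal/mol, and going from the gas phase to the SMD (solvation model based on density) continuum model of acetonitrile at B3LYP-D3(BJ)/def2-SVP, in electronic energy, raises the barrier, counted from the reactant at its lowest located minimum, by 4.2 kcal/mol. With toluene, going from the gas phase to a conductor-like polarizable continuum model of toluene at B3LYP-D3(BJ)/def2-SVP, in electronic energy, raises the barrier, counted from the reactant at its lowest located minimum, by 2.0 kcal/mol, and going from the gas phase to the SMD (solvation model based on density) continuum model of toluene at B3LYP-D3(BJ)/def2-SVP, in electronic energy, raises the barrier, counted from the reactant at its lowest located minimum, by 2.0 kcal/mol.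

And where does the step lead? The step shows a reaction energy of -37.7 kcal/mol in electronic energy between the minima at the two ends of the path at B3LYP-D3(BJ)/def2-SVP in the gas phase. It shows a reaction energy of -38.3 kcal/mol in electronic energy between the minima at the two ends of the path at ωB97M-V/def2-TZVP//B3LYP-D3(BJ)/def2-SVP in the gas phase.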